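The 3-furyl member: `C[C:6]1(C)[C:4](=O)[O:7][C@@H:5]1c1ccoc1>>C[C:6](C)=[CH:5]c1ccoc1.O=[C:4]=[O:7]`. The 4-bromophenyl member: `C[C:6]1(C)[C:4](=O)[O:7][C@H:5]1c1ccc(Br)cc1>>C[C:6](C)=[CH:5]c1ccc(Br)cc1.O=[C:4]=[O:7]`.

As drawn, from left to right, either reaction is a loss of carbon dioxide from a beta-lactone ([2+2] cycloreversion to an alkene).

Same in both: a four-membered ring of C4, O7, C5 and C6. C4 is the carbonyl carbon, double-bonded to an oxygen outside the ring, and O7 is the ring oxygen. C6 carries two methyl groups, and C5 carries one hydrogen and the varied group. Two ring bonds break, C6-C4 and C5-O7, and no bond is drawn as forming. The other two ring bonds stay as links: C6-C5 rises to a double bond, and O7-C4 rises to a double bond. Note to self: the ring comes apart into two molecules, one holding C5 and C6, the other holding C4 and O7.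

The one change is the group on C5, and C5 is itself a reacting atom, one end of the C5-O7 bond that breaks. In the 3-furyl member that group is a furan ring, joined to C5 through a ring carbon that is not adjacent to the furan oxygen. In the 4-bromophenyl member it is a benzene ring with bromine on the carbon opposite the point of attachment. Products: each member gives carbon dioxide, made of C4, O7 and the carbonyl oxygen, plus an alkene in which C6 holds the two methyl groups and C5 holds its hydrogen and that member's ring.

Either member's barrier starts from the reactant at its lowest located minimum; all barriers here are electronic energies from one level, B3LYP-D3(BJ)/def2-SVP; the energies in both media rest on the geometries optimised in the gas phase; which barrier is the lower is said only for gaps over 1.0 kcal/mol.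

The 3-furyl member's barrier stands at 32.6 kcal/mol and the 4-bromophenyl member's at 37.0 kcal/mol in the gas phase: the two lie 4.4 kcal/mol apart, and the 3-furyl member has the lower barrier.

The 3-furyl member comes to a barrier of 26.3 kcal/mol in a conductor-like polarizable continuum model of acetonitrile, the 4-bromophenyl member to one of 32.3 kcal/mol, a gap of 6.0 kcal/mol with the 3-furyl member as the lower.

From the gas phase to the conductor-like model of acetonitrile the 3-furyl member's barrier moves by -6.3 kcal/mol and the 4-bromophenyl member's by -4.7 kcal/mol; with its sign, as the 4-bromophenyl member's barrier less the 3-furyl member's, the gap reads +4.4 kcal/mol and then +6.0 kcal/mol: a move of 1.6 kcal/mol.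

With 196 pairs of 106 reactions of this class counted, 4.3 kcal/mol is the median size of a barrier's move and 1.4 kcal/mol that of a gap's; eight of ten gaps move by 3.1 kcal/mol or less; 151 of the pairs have a gap that is called in the gas phase: in the conductor-like model of acetonitrile the order is kept in 140 of these, turned round in none and too close to call in 11; this pair is among those counted.

Turning to a further pair of the class, the gap in the gas phase carries over to the conductor-like model of acetonitrile as it is, within 3.1 kcal/mol in eight cases of ten; a barrier by itself moves by 4.3 kcal/mol in the median, at least twice as far as a gap (1.4 kcal/mol); the 3.1 kcal/mol comes from the spread of the gaps' moves and says nothing of the error of the continuum model.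

This pair's own move of the gap, 1.6 kcal/mol, lies within the 3.1 kcal/mol that covers eight cases of ten; and the order stands: the lower barrier is the 3-furyl member's in the gas phase and in the conductor-like model of acetonitrile.

How often such an estimate holds was counted on some computed cases of the class; for further cases it may hold less often.

B3LYP-D3(BJ)/def2-SVP puts the gas-phase barriers too low: on the same geometries ωB97M-V/def2-TZVP gives 39.4 kcal/mol for the 3-furyl member and 44.1 kcal/mol for the 4-bromophenyl member.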